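`CC[N+:6](=[CH2:3])[O-:7].CO/[CH:8]=[CH:5]/C>>CC[N:6]1[CH2:3][C@H:8](OC)[C@@H:5](C)[O:7]1`

`CC[N+:6](=[CH2:3])[O-:7].C/[CH:5]=[CH:8]/C(F)(F)F>>CC[N:6]1[CH2:3][C@H:8](C(F)(F)F)[C@@H:5](C)[O:7]1`

The pair shown is made of two reactions of a single class: each time, from left to right as drawn, a 1,3-dipolar cycloaddition of a nitrone to an alkene.

Same in both reactions: one molecule on the left-hand side is the nitrone `CC[N+:6](=[CH2:3])[O-:7]`, with ethyl on N6, C3 as its methylene end and O7 as its negatively charged oxygen. The other molecule on that side is an alkene with C5 and C8 as its double-bonded carbons and a methyl group on C5. The right-hand side of each reaction is one molecule, a five-membered ring running N6, C3, C8, C5, O7, with O7 bonded back to N6. Two bonds form in each reaction: C3-C8 is a new bond, and O7-C5 is a new bond. C3-N6 drops to a single bond, and C8-C5 drops to a single bond. The formal charges on N6 and O7 are gone on the right-hand side.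

One group is changed: the methoxy member has a methoxy group on C8, attached through its oxygen, and the trifluoromethyl member has a trifluoromethyl group on C8, attached through its carbon. On the left-hand side, that group sits directly on an alkene carbon, an atom whose bonds change. On the right-hand side, it sits on the same atom, C8, now a ring carbon bonded to C3 and C5.

Neither the kind of energy nor the medium changes: each number is an electronic reaction energy in the gas phase; both reaction energies are defined alike: the difference between the separate, relaxed molecules of the two sides, with the left-hand side subtracted; at neither level is a structure relaxed again: reactants and products stand as optimised at B3LYP-D3(BJ)/def2-SVP; lower means further towards the negative; at 1.0 kcal/mol or less apart, two reaction energies are too close to call.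

The methoxy member's reaction energy at B3LYP-D3(BJ)/def2-SVP amounts to -28.9 kcal/mol, the trifluoromethyl member's to -33.0 kcal/mol, so that the trifluoromethyl member lies 4.1 kcal/mol lower.

Taken at B3LYP-D3(BJ)/def2-TZVP, the reaction energy is -22.1 kcal/mol in the methoxy member's case and -24.6 kcal/mol in the trifluoromethyl member's: a difference of 2.5 kcal/mol, and the trifluoromethyl member lies lower.

Subtracting the methoxy member's reaction energy from the trifluoromethyl member's gives the energy of a formal exchange: the trifluoromethyl member's reaction forwards, the methoxy member's backwards.

Between B3LYP-D3(BJ)/def2-SVP and B3LYP-D3(BJ)/def2-TZVP the shifts in reaction energy are +6.8 kcal/mol for the methoxy member, +8.4 kcal/mol for the trifluoromethyl member: the difference goes from -4.1 kcal/mol to -2.5 kcal/mol, a change of 1.6 kcal/mol.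

For this class the count runs over 542 pairs, which draw on 654 reactions: by size, reaction energies shift by 7.4 kcal/mol in the median and differences change by 0.6 kcal/mol; eight in ten differences change by no more than 1.2 kcal/mol; of 389 pairs with a lower member at B3LYP-D3(BJ)/def2-SVP, that member is still the lower at B3LYP-D3(BJ)/def2-TZVP in 358, the other one in none, and the call is too close in 31; this pair was itself counted for the class.

Given a further pair from this class, the difference at B3LYP-D3(BJ)/def2-SVP is kept as the estimate at B3LYP-D3(BJ)/def2-TZVP, with 1.2 kcal/mol either way covering eight cases out of ten; the ranking is kept in 358 of 389 ranked pairs; one reaction energy alone shifts by 7.4 kcal/mol in the median, at least double the 0.6 kcal/mol of a difference; the 1.2 kcal/mol reflects how the differences scatter, not how accurate either level is.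

For this pair the rule is off by 1.6 kcal/mol, a miss outside the 1.2 kcal/mol that covers eight pairs in ten; the ranking is the same both times: the trifluoromethyl member lies lower at B3LYP-D3(BJ)/def2-SVP and at B3LYP-D3(BJ)/def2-TZVP.

How often such an estimate holds was counted on some computed cases of the class; for further cases it may hold less often.

With the geometries unchanged, a better level, ωB97M-V/def2-TZVP, gives reaction energies of -33.2 kcal/mol for the methoxy member and -35.8 kcal/mol for the trifluoromethyl member.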